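I read the drawing before anything else: `CN(C)C(=O)[C:4]1=[C:8](C)[CH2:7][O:2][C:5](=O)[CH2:9]1>>CN(C)C(=O)[C:4]([C:8](C)=[CH2:7])=[CH2:9].O=[C:5]=[O:2]`.

The left side is a ring of six atoms: C4, C8, C7, O2, C5 and C9. C4 carries the dimethylamide group. C8 carries a methyl group. C7 and C9 are methylene carbons, and each is a ring neighbour of a carbon with a substituent: C7 of C8, C9 of C4 and of C5. C5 holds a doubly bonded oxygen and is joined to the ring oxygen O2.

Now the changes, one bond at a time. C9-C5 breaks. C7-O2 breaks. C9-C4 rises to a double bond. C8-C7 rises to a double bond. O2-C5 rises to a double bond. C4-C8 drops to a single bond. C5 leaves with both of its oxygens as carbon dioxide. The other fragment keeps C9, C4, C8 and C7, with the dimethylamide group and the methyl group still in place.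

As drawn, from left to right, this step is a retro-hetero-Diels-Alder loss of carbon dioxide from a 3,6-dihydro-2-pyranone to a diene.

I commit to one set of structures. The saddle point and the minima on both sides were optimised at B3LYP-D3(BJ)/def2-SVP in the gas phase. Every other level here is a single point on those geometries. Unless something else is named, an energy here is an electronic energy at B3LYP-D3(BJ)/def2-SVP in the gas phase, and a barrier is counted from the reactant at its lowest located minimum.

Two questions are open. What does each other level do to the barrier? And how high is the barrier at each level?

I begin with the two levels whose names stay in the same family. Going from B3LYP-D3(BJ)/def2-SVP to B3LYP/def2-SVP//B3LYP-D3(BJ)/def2-SVP, in electronic energy in the gas phase, raises the barrier, counted from the reactant at its lowest located minimum, by 1.8 kcal/mol. Now I change only the basis set. Going from B3LYP-D3(BJ)/def2-SVP to B3LYP-D3(BJ)/6-31G(d)//B3LYP-D3(BJ)/def2-SVP, in electronic energy in the gas phase, lowers the barrier, counted from the reactant at its lowest located minimum, by 1.1 kcal/mol.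

Next I change both names at once. Going from B3LYP-D3(BJ)/def2-SVP to M06-2X/def2-TZVP//B3LYP-D3(BJ)/def2-SVP, in electronic energy in the gas phase, raises the barrier, counted from the reactant at its lowest located minimum, by 7.8 kcal/mol. Then I return to the original basis set with another functional. Going from B3LYP-D3(BJ)/def2-SVP to ωB97X-D/def2-SVP//B3LYP-D3(BJ)/def2-SVP, in electronic energy in the gas phase, raises the barrier, counted from the reactant at its lowest located minimum, by 7.9 kcal/mol.

Now the barriers themselves, in the same order. With the saddle point and the minima on both sides kept as optimised at B3LYP-D3(BJ)/def2-SVP, the barrier in electronic energy above the reactant at its lowest located minimum in the gas phase comes to 39.5 kcal/mol at B3LYP-D3(BJ)/def2-SVP, 41.4 kcal/mol at B3LYP/def2-SVP, 38.4 kcal/mol at B3LYP-D3(BJ)/6-31G(d), 47.4 kcal/mol at M06-2X/def2-TZVP and 47.4 kcal/mol at ωB97X-D/def2-SVP.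

That leaves the two sides of the step, each relaxed on its own. What do they come to? I start with a 5.6 kcal/mol reaction energy in electronic energy between the separate, relaxed molecules of the two sides at B3LYP-D3(BJ)/def2-SVP in the gas phase. Next comes a 1.5 kcal/mol reaction energy in electronic energy between the separate, relaxed molecules of the two sides at B3LYP/def2-SVP//B3LYP-D3(BJ)/def2-SVP in the gas phase. The calculation then has a 6.3 kcal/mol reaction energy in electronic energy between the separate, relaxed molecules of the two sides at B3LYP-D3(BJ)/6-31G(d)//B3LYP-D3(BJ)/def2-SVP in the gas phase. After that stands a 3.7 kcal/mol reaction energy in electronic energy between the separate, relaxed molecules of the two sides at M06-2X/def2-TZVP//B3LYP-D3(BJ)/def2-SVP in the gas phase. I close with a 9.3 kcal/mol reaction energy in electronic energy between the separate, relaxed molecules of the two sides at ωB97X-D/def2-SVP//B3LYP-D3(BJ)/def2-SVP in the gas phase.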